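Two bonds have to break in the step `C[C:1]1(C)[CH2:8][N:5](c2cccc(C#N)c2)[C:6]1=O>>C[C:1](C)=[CH2:8].N#Cc1cccc([N:5]=[C:6]=O)c1`: C1-C6 and C8-N5. C1-C8 rises to a double bond, and N5-C6 rises to a double bond. As drawn, from left to right, this step is a [2+2] cycloreversion of a beta-lactam to an alkene and an isocyanate.

The reactant holds a four-membered ring. C1 carries two methyl groups and C8 is a methylene carbon. C6 bears the carbonyl oxygen, and N5 carries a phenyl ring with a cyano group meta to the nitrogen. The drawing leaves several matters open. Do the two ring bonds part in a single stage, or does the path pass through an intermediate? If a single saddle point separates the two sides, how far has each bond travelled there, and which of them moves first? Where between the ring and the two products does that point lie?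

The two breaking bonds begin as C1-C6 at 1.55 Å at the reactant end of the path and C8-N5 at 1.47 Å. Next on the path come C1-C6 at 1.89 Å and C8-N5 at 2.26 Å at the transition state, in a structure with a single imaginary frequency of 595i cm-1. As for the course of the path, the path runs in one stage.

By bond order is meant the Wiberg bond order in the IAO basis, by charge the IAO charge, at B3LYP-D3(BJ)/def2-SVP. How far has each bond come at the saddle point? The bond order of C8-N5 at the transition state, 0.20, is smaller than that of C1-C6, 0.45. In terms of progress, C1-C6 has made 50% of its change in bond order at the transition state, and C8-N5 has made 80% of its change in bond order. The bonds that end up double appear as C1-C8 with a bond order of 1.36 and N5-C6 with a bond order of 1.49. Along the path C8-N5 changes before C1-C6, with a synchronicity of 0.77 at the transition state. Which bond carries the motion of the imaginary mode? Of the stretching of the two breaking bonds in the imaginary mode, C1-C6 makes up 84%. The saddle point is late, and the two breaking bonds have made 65% of their change in bond order on average at the transition state.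

What happens to the charge at the two ends of the C8-N5 bond? The nitrogen end has a charge of -0.16 e on N5 at the reactant end of the path and then a charge of -0.40 e on N5 at the transition state. The carbon end has a charge of -0.14 e on C8 at the reactant end of the path and then a charge of -0.08 e on C8 at the transition state.

Only now comes the question of height. For what follows, unless the sentence names something else, read every energy as electronic energy at ωB97X-D/def2-SVP on geometries from B3LYP-D3(BJ)/def2-SVP in the gas phase and every barrier as measured from the reactant at its lowest located minimum. How high is the climb? Across the functionals tried, the barrier in electronic energy above the reactant at its lowest located minimum in the gas phase, always with the saddle point and the minima on both sides as optimised at B3LYP-D3(BJ)/def2-SVP, comes to 56.9 kcal/mol at B3LYP-D3(BJ)/def2-SVP, 54.4 kcal/mol at B3LYP/6-31G(d), 59.3 kcal/mol at M06-2X/6-311+G(d,p), 61.2 kcal/mol at M06-2X/6-31G(d) and 66.0 kcal/mol at ωB97X-D/def2-SVP. What does a continuum medium do to it? Going from the gas phase to the SMD (solvation model based on density) continuum model of acetonitrile at B3LYP-D3(BJ)/def2-SVP, in electronic energy, moves the barrier, counted from the reactant at its lowest located minimum, by 0.5 kcal/mol: the two values count as about the same. Where does the step end? The calculation closes it with a 26.8 kcal/mol reaction energy in electronic energy between the separate, relaxed molecules of the two sides at ωB97X-D/def2-SVP//B3LYP-D3(BJ)/def2-SVP in the gas phase. For steps of this kind the more reliable ωB97M-V/def2-TZVP puts the reaction energy about 6 kcal/mol lower than ωB97X-D/def2-SVP does, which would make it about +21 kcal/mol for this step. ωB97M-V/def2-TZVP also gives this step a barrier of 59.6 kcal/mol.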